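Let me read what is drawn. The two partners are `C[C:8](C)=[S+:7][O-:6]` and `[CH:4]#[C:3]C(F)(F)F`. In the first, C8 carries two methyl groups and a double bond to S7. S7 bears the positive charge and a single bond to O6. O6 bears the negative charge. So C8, S7 and O6 make a chain of three atoms. In the second partner, C3 carries the trifluoromethyl group, C4 carries the hydrogen, and a triple bond joins them.

Now the product, `C[C:8]1(C)[S:7][O:6][CH:4]=[C:3]1C(F)(F)F`. I walk round its ring: C8, S7, O6, C4, C3, and back to C8. That is five atoms. C8 keeps both methyl groups and now has four single bonds, to the two methyl groups, to S7 and to C3. C3 keeps the trifluoromethyl group. C4 keeps its hydrogen. The drawn product carries no charges on S7 and O6.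

So I can list the changes. Two bonds form: C8-C3 and O6-C4. The ends of the chain of three atoms each take one carbon of the triple bond. C8 meets the carbon with the trifluoromethyl group, and O6 meets the carbon with the hydrogen. C8-S7 drops to a single bond. C3-C4 is drawn as a triple bond in the reactant and as a double bond in the product.

What is open? Where on the path does the transition state lie? How high is it? Do C8-C3 and O6-C4 change together, or one after the other? Does the path stop anywhere on its way to the ring? I will take these from the reactant end onward.

My yardsticks come next. The bond orders are of Wiberg's kind, in the IAO basis. Energies are given in electronic energy at B3LYP-D3(BJ)/def2-SVP in the gas phase, unless something else is named, and a barrier is counted from the complex of the two partners.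

I start with the two gaps that must close. In the calculation, at 24% of the stretch of the path in which the bonds change the electronic energy at B3LYP-D3(BJ)/def2-SVP in the gas phase is 15.9 kcal/mol above the complex of the two partners, with C8-C3 at 2.54 Å (bond order 0.14), O6-C4 at 2.14 Å (0.22).

Next I look for the top of the path. The transition state comes at 37% of the stretch of the path in which the bonds change. Judged by how far the bond changes have come, the transition state is early.

How high is that top? The calculation has a barrier in electronic energy above the complex of the two partners at B3LYP-D3(BJ)/def2-SVP in the gas phase that comes to 17.9 kcal/mol. For the same saddle point it also has a barrier in electronic energy above the complex of the two partners at ωB97M-V/def2-TZVP//B3LYP-D3(BJ)/def2-SVP in the gas phase that comes to 25.0 kcal/mol.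

Now I turn to the two new bonds and mark the midpoint of each one's change. C8-C3 reaches half of its change at 53% of the stretch of the path in which the bonds change, and O6-C4 reaches half of its change at 49% of that stretch.

I go on toward the product end and read the same two gaps. There, at 76% of the stretch of the path in which the bonds change the electronic energy at B3LYP-D3(BJ)/def2-SVP in the gas phase is 15.1 kcal/mol below the complex of the two partners, with C8-C3 at 1.97 Å (bond order 0.78), O6-C4 at 1.49 Å (0.97).

One question remains. Does the path stop anywhere between the partners and the ring? The path has a single stage.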